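`CC[C:2]([CH:4]=[CH2:6])=[CH2:1].O=C1NC(=O)[CH:8]=[CH:5]1`

Student: When only the group on C2 of the diene changes in this ring-forming reaction, what else changes along with the barrier?

Tutor: Which quantity goes along with the barrier across these seven members: the length of a new bond, the reaction energy, or the charge on C1 at the transition state? We will work towards that from the structures, one quantity at a time, and we begin with what all seven share.

Take the ethyl member as the model: `CC[C:2]([CH:4]=[CH2:6])=[CH2:1].O=C1NC(=O)[CH:8]=[CH:5]1>>CC[C:2]1=[CH:4][CH2:6][C@@H:5]2C(=O)NC(=O)[C@@H:8]2[CH2:1]1`. Read the labels on it. The diene runs C1, C2, C4, C6, and its partner `O=C1[CH:5]=[CH:8]C(=O)N1` offers the pair C5 and C8. Two new bonds form: C6-C5 forms at one end of the diene, and C1-C8 forms at the other. As drawn, no bond breaks. C6-C4 drops to a single bond. C2-C1 drops to a single bond. C5-C8 drops to a single bond. C4-C2 rises to a double bond. At the transition state of every member the reacting atoms form a ring of six atoms. In each drawn product, a new ring of six carbons shares C5 and C8 with the five-membered ring of the partner. The partner stays the same throughout, and the labels stay the same from member to member.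

What differs, then? The group on C2, and nothing else. The seven dienes are the ethyl member `[CH2:6]=[CH:4][C:2](=[CH2:1])CC`, the chloro member `[CH2:6]=[CH:4][C:2](=[CH2:1])Cl`, the fluoro member `[CH2:6]=[CH:4][C:2](=[CH2:1])F`, the methoxy member `[CH2:6]=[CH:4][C:2](=[CH2:1])OC`, the methyl member `[CH2:6]=[CH:4][C:2](=[CH2:1])C`, the bromo member `[CH2:6]=[CH:4][C:2](=[CH2:1])Br` and the trifluoromethyl member `[CH2:6]=[CH:4][C:2](=[CH2:1])C(F)(F)F`. Look at where that group sits. C2 forms no new bond to the partner. It is bonded directly to C1, one of the two carbons that forms a new bond, and it reaches C6 through C4. In each product the group still stands on C2, now one end of the double bond C4-C2.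

Now sort the members by the atom that ties the group to C2. That atom is carbon in the ethyl, methyl and trifluoromethyl members, oxygen in the methoxy member, and the halogen atom itself in the chloro, fluoro and bromo members. Within the first of these sets, the ethyl and methyl groups hold only carbon and hydrogen, while the trifluoromethyl group has three fluorine atoms on its carbon.

How high is the climb for each member? Barriers are counted from the separated molecules; unless something else is named they are given in electronic energy, in the gas phase, at ωB97M-V/def2-TZVP//B3LYP-D3(BJ)/def2-SVP. Start with one pair: in the calculation, the barrier in electronic energy above the separated molecules at ωB97M-V/def2-TZVP//B3LYP-D3(BJ)/def2-SVP in the gas phase for the ethyl member, 11.1 kcal/mol, is lower than that for the chloro member, 13.1 kcal/mol. The methoxy and fluoro members stand side by side as well: the barrier in electronic energy above the separated molecules at ωB97M-V/def2-TZVP//B3LYP-D3(BJ)/def2-SVP in the gas phase for the methoxy member, 12.4 kcal/mol, is lower than that for the fluoro member, 14.1 kcal/mol. Methyl and bromo make the next pair: the barrier in electronic energy above the separated molecules at ωB97M-V/def2-TZVP//B3LYP-D3(BJ)/def2-SVP in the gas phase for the methyl member, 11.8 kcal/mol, is lower than that for the bromo member, 12.9 kcal/mol. Still to place is the trifluoromethyl group, and the calculation finds a barrier of 11.8 kcal/mol in electronic energy above the separated molecules at ωB97M-V/def2-TZVP//B3LYP-D3(BJ)/def2-SVP in the gas phase for the trifluoromethyl member. Over all seven members the series spans a range of 3.0 kcal/mol between the lowest and the highest value of the barrier in electronic energy above the separated molecules at ωB97M-V/def2-TZVP//B3LYP-D3(BJ)/def2-SVP in the gas phase in the series.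

Those are the heights. Now we take the other quantities in turn, beginning with the geometry of the saddle point. One convention holds for everything on bonds and charges from here on: bond orders are Wiberg bond orders in the IAO basis and charges are IAO charges, at B3LYP-D3(BJ)/def2-SVP. At what point of the path does the transition state stand? In this series, the transition state is early in all seven members.

How long is C1-C8 at that point in each member? In rising order of the length of C1-C8 at the transition state: the methoxy member, 2.18 Å; the chloro member, 2.26 Å, and the ethyl member, 2.26 Å, and the fluoro member, 2.26 Å, and the methyl member, 2.26 Å, and the bromo member, 2.27 Å, and the trifluoromethyl member, 2.27 Å, about the same. Set C6-C5 beside it for the methoxy member: C1-C8 at the transition state of the methoxy member, 2.18 Å, is shorter than C6-C5, 2.32 Å. The trifluoromethyl member gives the same comparison: C6-C5 at the transition state of the trifluoromethyl member, 2.28 Å, and C1-C8, 2.27 Å, are about the same, and C1-C8 and C6-C5 are about equally far along at the transition state of the trifluoromethyl member. Among the members with a halogen atom on C2, the chloro diene is one example: C1-C8 and C6-C5 are about equally far along at the transition state of the chloro member.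

Next, leave the saddle point and compare the two ends of the reaction. What separates the relaxed molecules of the two sides in each member? The ethyl diene comes with a reaction energy for the ethyl member of -51.8 kcal/mol in electronic energy between the separate, relaxed molecules of the two sides at ωB97M-V/def2-TZVP//B3LYP-D3(BJ)/def2-SVP in the gas phase. Chlorine on C2 brings a reaction energy for the chloro member of -50.5 kcal/mol in electronic energy between the separate, relaxed molecules of the two sides at ωB97M-V/def2-TZVP//B3LYP-D3(BJ)/def2-SVP in the gas phase. With fluorine there, the calculation arrives at a reaction energy for the fluoro member of -49.2 kcal/mol in electronic energy between the separate, relaxed molecules of the two sides at ωB97M-V/def2-TZVP//B3LYP-D3(BJ)/def2-SVP in the gas phase. The methoxy diene has a reaction energy for the methoxy member of -49.0 kcal/mol in electronic energy between the separate, relaxed molecules of the two sides at ωB97M-V/def2-TZVP//B3LYP-D3(BJ)/def2-SVP in the gas phase. For the methyl group we have a reaction energy for the methyl member of -51.3 kcal/mol in electronic energy between the separate, relaxed molecules of the two sides at ωB97M-V/def2-TZVP//B3LYP-D3(BJ)/def2-SVP in the gas phase. Bromine on C2 comes with a reaction energy for the bromo member of -50.7 kcal/mol in electronic energy between the separate, relaxed molecules of the two sides at ωB97M-V/def2-TZVP//B3LYP-D3(BJ)/def2-SVP in the gas phase. The trifluoromethyl diene has a reaction energy for the trifluoromethyl member of -52.9 kcal/mol in electronic energy between the separate, relaxed molecules of the two sides at ωB97M-V/def2-TZVP//B3LYP-D3(BJ)/def2-SVP in the gas phase.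

Does the reaction energy go along with the barrier here?

Among the seven members, in every pair that differs in both, the lower barrier in electronic energy above the separated molecules at ωB97M-V/def2-TZVP//B3LYP-D3(BJ)/def2-SVP in the gas phase goes with the lower reaction energy between the separate, relaxed molecules of the two sides; in three further pairs the barrier differs though the reaction energy does not.

Now the charge on C1, the diene carbon bonded directly to C2. Where carbon ties the group to C2, the calculation shows C1 with a charge of -0.25 e at the transition state of the ethyl member, C1 with a charge of -0.25 e at the transition state of the methyl member and C1 with a charge of -0.23 e at the transition state of the trifluoromethyl member. Where a halogen atom stands on C2, the optimised structures have C1 with a charge of -0.26 e at the transition state of the chloro member, C1 with a charge of -0.29 e at the transition state of the fluoro member and C1 with a charge of -0.25 e at the transition state of the bromo member. With oxygen on C2 there is C1 with a charge of -0.31 e at the transition state of the methoxy member.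

Does the charge on C1 at the transition state go along with the barrier here?

Among the seven members, in every pair that differs in both, the lower barrier in electronic energy above the separated molecules at ωB97M-V/def2-TZVP//B3LYP-D3(BJ)/def2-SVP in the gas phase goes with the less negative charge on C1 at the transition state; in six further pairs the barrier differs though that charge does not.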